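`COC(=O)[C:8](S(C)(=O)=O)=[N+:5]=[N-:6].Cl[C:9]#[CH:7]`

C8, the diazo carbon, carries an ester group and a methylsulfonyl group, and it is bound to N5, which is bound to N6. In the alkyne, C9 bears the chlorine and C7 bears a hydrogen. The reaction as drawn is `COC(=O)[C:8](S(C)(=O)=O)=[N+:5]=[N-:6].Cl[C:9]#[CH:7]>>COC(=O)[C@:8]1(S(C)(=O)=O)[N:5]=[N:6][C:9](Cl)=[CH:7]1`.

Which bonds change? The step drawn here, read from left to right, is a 1,3-dipolar cycloaddition of a diazo compound to an alkyne. The drawing shows C8-C7 and N6-C9 as the two new bonds. C8-N5 drops to a single bond and C7-C9 drops to a double bond. The ring of the product holds five atoms: C8, N5, N6, C9 and C7.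

What might one guess from the structures alone? The forecaster expected the ester and the sulfonyl group to make the diazo compound a sluggish partner. It reasoned that the dipole would have to give up its delocalization on the way to the saddle point. The forecaster expected two new sigma bonds in place of two pi bonds to release energy; it also expected the lost conjugation of the dipole to temper that gain.

How high is the barrier, then? Unless something else is named, barriers are counted from the separated molecules and given in electronic energy, in the gas phase, at ωB97M-V/def2-TZVP//B3LYP-D3(BJ)/def2-SVP. On that footing the calculation finds a 22.0 kcal/mol barrier above the separated molecules, in electronic energy at ωB97M-V/def2-TZVP//B3LYP-D3(BJ)/def2-SVP in the gas phase. The blind forecast of 19.0 kcal/mol for the barrier in electronic energy above the separated molecules at ωB97M-V/def2-TZVP//B3LYP-D3(BJ)/def2-SVP in the gas phase proved 3.0 kcal/mol too low.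

What does the kind of energy do to that figure? With zero-point energy the saddle point shows a 22.5 kcal/mol barrier above the separated molecules, in electronic energy with zero-point energy at ωB97M-V/def2-TZVP//B3LYP-D3(BJ)/def2-SVP in the gas phase. The next kind brings a 22.0 kcal/mol barrier above the separated molecules, in enthalpy at ωB97M-V/def2-TZVP//B3LYP-D3(BJ)/def2-SVP in the gas phase. The step to free energy brings a 33.5 kcal/mol barrier above the separated molecules, in free energy (harmonic, 1 atm) at ωB97M-V/def2-TZVP//B3LYP-D3(BJ)/def2-SVP in the gas phase.

The treatment of low modes after Grimme places the entropy of each vibration between that of a harmonic oscillator and that of a free rotor, the softer vibrations lying toward the rotor, while zero-point energy and enthalpy stay harmonic. That treatment yields a 34.1 kcal/mol barrier above the separated molecules, in free energy (low modes after Grimme, 1 atm) at ωB97M-V/def2-TZVP//B3LYP-D3(BJ)/def2-SVP in the gas phase. A change of standard state then leads to a 32.3 kcal/mol barrier above the separated molecules, in free energy (low modes after Grimme, 1 M) at ωB97M-V/def2-TZVP//B3LYP-D3(BJ)/def2-SVP in the gas phase. The harmonic treatment, with the same change, leads to a 31.6 kcal/mol barrier above the separated molecules, in free energy (harmonic, 1 M) at ωB97M-V/def2-TZVP//B3LYP-D3(BJ)/def2-SVP in the gas phase.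

From where is all this counted? Every figure so far starts from the separated molecules. The two partners also form a complex, and that minimum is a second starting point. The step then shows a 27.0 kcal/mol barrier above the complex of the two partners, in electronic energy at ωB97M-V/def2-TZVP//B3LYP-D3(BJ)/def2-SVP in the gas phase. Its counterpart with the treatment of low modes is a 28.2 kcal/mol barrier above the complex of the two partners, in free energy (low modes after Grimme, 1 M) at ωB97M-V/def2-TZVP//B3LYP-D3(BJ)/def2-SVP in the gas phase.

Where does the step lead? The path ends in a reaction energy that comes to -43.7 kcal/mol between the minima at the two ends of the path, in electronic energy at ωB97M-V/def2-TZVP//B3LYP-D3(BJ)/def2-SVP in the gas phase. The full step has a reaction energy that comes to -52.0 kcal/mol between the separate, relaxed molecules of the two sides, in electronic energy at ωB97M-V/def2-TZVP//B3LYP-D3(BJ)/def2-SVP in the gas phase. The blind forecast of -38.0 kcal/mol for the reaction energy in electronic energy between the separate, relaxed molecules of the two sides at ωB97M-V/def2-TZVP//B3LYP-D3(BJ)/def2-SVP in the gas phase proved 14.0 kcal/mol too high.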